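`[H]/N=[C:5](\[C:8](N)=N/[H])[CH2:9][C:6](C)=O`

Look at the ring of four atoms in which everything happens: at the saddle point the reacting atoms C5, C8, C6 and C9 form that ring. Where do these atoms sit in the starting molecule? Read it off `[H]/N=[C:5](\[C:8](N)=N/[H])[CH2:9][C:6](C)=O`. C5 is an imine carbon. On one side it carries C8, the carbon of the amidine group, and on the other side the methylene carbon C9. C9 in turn is bonded to C6, the carbonyl carbon of the acetyl group. You have a chain, C8 to C5 to C9 to C6, and the two ends of that chain are what meet.

What has to change? C8-C6 forms. C9-C6 breaks, and C8-C5 breaks. The bond C9-C5, drawn single in the reactant, rises to a double bond. What leaves the ring, then? Two molecules: `N=[C:5]=[CH2:9]`, which keeps C5 and C9, and `[H]/N=[C:8](/N)[C:6](C)=O`, in which the amidine carbon now carries the acetyl group directly. The whole step reads `[H]/N=[C:5](\[C:8](N)=N/[H])[CH2:9][C:6](C)=O>>N=[C:5]=[CH2:9].[H]/N=[C:8](/N)[C:6](C)=O`.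

Now you want an energy, and an energy needs a convention, which I state once: the level is B3LYP-D3(BJ)/def2-SVP in the gas phase and the energies are given in electronic energy, unless something else is named; a barrier is counted from the minimum at the reactant end of the path. The saddle point and the minima on both sides of it were optimised at that level, and every other level you hear today is a single point on those same structures.

Two questions are open. How high is the barrier of this four-atom exchange at the level of the geometries? And what do the other two levels make of the same saddle point?

Take the barriers one level after another, starting with the geometries' own: the barrier in electronic energy above the minimum at the reactant end of the path in the gas phase, always with the saddle point and the minima on both sides as optimised at B3LYP-D3(BJ)/def2-SVP, comes to 79.8 kcal/mol at B3LYP-D3(BJ)/def2-SVP, 81.6 kcal/mol at B3LYP/def2-SVP and 80.8 kcal/mol at M06-2X/def2-TZVP.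

The reaction energies get their own moment. For the step from end to end the calculation finds a reaction energy in electronic energy between the minima at the two ends of the path at B3LYP-D3(BJ)/def2-SVP in the gas phase that comes to 24.0 kcal/mol. Leaving out the dispersion term gives a reaction energy in electronic energy between the minima at the two ends of the path at B3LYP/def2-SVP//B3LYP-D3(BJ)/def2-SVP in the gas phase that comes to 23.3 kcal/mol. The third level yields a reaction energy in electronic energy between the minima at the two ends of the path at M06-2X/def2-TZVP//B3LYP-D3(BJ)/def2-SVP in the gas phase that comes to 24.7 kcal/mol.

Only now the shifts against the geometries' own level, in the same order. What does the dispersion term do to the barrier? Here, at B3LYP-D3(BJ)/def2-SVP, in electronic energy, the D3(BJ) dispersion term lowers the barrier, counted from the minimum at the reactant end of the path, by 1.8 kcal/mol. And the change of level? In this case, going from B3LYP-D3(BJ)/def2-SVP to M06-2X/def2-TZVP//B3LYP-D3(BJ)/def2-SVP, in electronic energy in the gas phase, moves the barrier, counted from the minimum at the reactant end of the path, by 0.9 kcal/mol, which counts as about the same.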